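How high is the barrier of this step, and by how much does the number differ from level to level on one set of geometries?

The ring `C[Si](C)(C)[c:9]1[cH:7][cH:5]o[cH:2]1` carries a trimethylsilyl group on C9. C9 is bonded to C2, and C2 and C5 are the two ring carbons bonded to the ring oxygen. C2 sits next to the silylated carbon, while C5 is bonded to C7, which bears hydrogen. The partner `FC[CH:1]=[O:3]` has a fluoromethyl group on the carbonyl carbon C1, with O3 as the carbonyl oxygen. The product `C[Si](C)(C)[C:9]1=[CH:7][C@H:5]2O[C@@H:2]1[O:3][C@@H:1]2CF` shows what must change: C5-C1 forms and C2-O3 forms, C1-O3 drops to a single bond, C7-C9 rises to a double bond, C5-C7 drops to a single bond, and C9-C2 drops to a single bond.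

As drawn, from left to right, this step is a hetero-Diels-Alder reaction of a diene with a heterodienophile.

The saddle point of this step is exo, and there the reacting atoms form a ring of six atoms. The saddle point and the minima on both sides were optimised at B3LYP-D3(BJ)/def2-SVP, and every other level is a single point on those geometries. What does each of those levels do to the barrier, and how high does the barrier stand at each? And what becomes of the reaction energy? Energies are given in electronic energy at B3LYP-D3(BJ)/def2-SVP in the gas phase and a barrier is counted from the separated molecules, unless something else is named.

Two of the other levels keep the same functional and change the basis set. Set against B3LYP-D3(BJ)/def2-SVP, B3LYP-D3(BJ)/6-31G(d)//B3LYP-D3(BJ)/def2-SVP lowers the barrier, counted from the separated molecules, by 1.4 kcal/mol; both barriers are in electronic energy in the gas phase. Set against B3LYP-D3(BJ)/def2-SVP, B3LYP-D3(BJ)/def2-TZVP//B3LYP-D3(BJ)/def2-SVP raises the barrier, counted from the separated molecules, by 4.7 kcal/mol; both barriers are in electronic energy in the gas phase. The remaining level changes the functional and keeps the basis set of the level just named. Set against B3LYP-D3(BJ)/def2-SVP, ωB97X-D/def2-TZVP//B3LYP-D3(BJ)/def2-SVP raises the barrier, counted from the separated molecules, by 5.9 kcal/mol; both barriers are in electronic energy in the gas phase.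

Now the barriers themselves, beginning at the geometry's own level and then in the same order. One set of structures, the saddle point and the minima on both sides as optimised at B3LYP-D3(BJ)/def2-SVP, gives a barrier in electronic energy above the separated molecules in the gas phase of 17.2 kcal/mol at B3LYP-D3(BJ)/def2-SVP, 15.8 kcal/mol at B3LYP-D3(BJ)/6-31G(d), 21.9 kcal/mol at B3LYP-D3(BJ)/def2-TZVP and 23.1 kcal/mol at ωB97X-D/def2-TZVP.

The other end of the path remains: how does the product stand against the separated molecules at each level? The calculation gives a reaction energy of 0.6 kcal/mol in electronic energy between the separate, relaxed molecules of the two sides at B3LYP-D3(BJ)/def2-SVP in the gas phase. Changing the basis set brings a reaction energy of -1.5 kcal/mol in electronic energy between the separate, relaxed molecules of the two sides at B3LYP-D3(BJ)/6-31G(d)//B3LYP-D3(BJ)/def2-SVP in the gas phase. The next basis set brings a reaction energy of 5.6 kcal/mol in electronic energy between the separate, relaxed molecules of the two sides at B3LYP-D3(BJ)/def2-TZVP//B3LYP-D3(BJ)/def2-SVP in the gas phase. With the change of functional comes a reaction energy of 1.2 kcal/mol in electronic energy between the separate, relaxed molecules of the two sides at ωB97X-D/def2-TZVP//B3LYP-D3(BJ)/def2-SVP in the gas phase. Outside that comparison, ωB97M-V/def2-TZVP, which benchmarks usually find more accurate, gives this step a barrier of 20.2 kcal/mol and a reaction energy of -2.5 kcal/mol on the same geometries. In electronic energy the step is therefore downhill, not uphill.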